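Let us put on the board what the forecaster could see, and what not. It had the drawn structures, the list of bonds that change, the method and the medium. It had no energy, no length and no geometry from the calculation.

The reactant is `CSC(=S)OC1CCCC1`, and with labels the whole step is `CS[C:6](=[S:4])[O:8][C@H:3]1CCC[CH2:5]1>>CS[C:6]([SH:4])=[O:8].C1C[CH:3]=[CH:5]C1`. Reading the drawing: O8 joins the ring carbon C3 to C6, C6 carries a double bond to S4 and a methylthio group, and the neighbouring ring carbon C5 carries H5. H5-S4 forms, H5-C5 breaks, C3-O8 breaks. In the products C5-C3 rises to a double bond, O8-C6 rises to a double bond, and C6-S4 drops to a single bond. Counting round S4, C6, O8, C3, C5 and H5, the reacting atoms close a ring of six.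

Now the forecast. The forecaster reasoned that trading the thiocarbonyl group for a carbonyl group should pull the reaction along. It expected the climb to stay costly all the same, since a hydrogen would have to migrate from carbon to sulfur while a carbon-oxygen single bond is severed in the same step. The forecaster thought that the five-membered ring would let a neighbouring hydrogen lie syn to the oxygen at small cost. On the geometry, the forecaster argued that the carbon-oxygen bond should be strongly stretched, because the departing oxygen would be stabilised as it becomes a carbonyl oxygen. The forecaster reasoned that the hydrogen would be only moderately displaced from C5, since sulfur would be a soft and distant acceptor. The forecaster concluded that the transition state should lie in the middle of the path.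

What does the calculation give? We start with the geometry of the saddle point, where it finds H5-S4 at 1.82 Å and H5-C5 at 1.24 Å and C3-O8 at 2.17 Å at the transition state. For reference, the starting minimum has H5-C5 measuring 1.10 Å at the reactant end of the path and C3-O8 measuring 1.45 Å. The syn arrangement appears as an angle H5-C5-C3-O8 of 0° at the transition state, and the stationary point carries a single imaginary frequency of 393i cm-1.

How far has each bond gone? A word on definitions: bond orders are Wiberg bond orders in the IAO basis and charges are IAO charges, at B3LYP-D3(BJ)/def2-SVP. The calculation finds that C3-O8 has covered 73% of the way to its product bond order at the transition state, while H5-C5 has covered 39% of the way to its product bond order and H5-S4 has covered 33% of the way to its product bond order. Over the set, on average the three forming and breaking bonds stand at 48% of their change in bond order. On the sequence, along the path C3-O8 changes before H5-C5, and along the path H5-C5 and H5-S4 change together. We also note that the path has a single stage. On the leaving side the calculation gives O8 with a charge of -0.29 e at the reactant end of the path and then O8 with a charge of -0.44 e at the transition state.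

Now we need the energy, and the convention goes on the board once: energies are given in electronic energy at M06-2X/def2-TZVP//B3LYP-D3(BJ)/def2-SVP in the gas phase, unless something else is named, and a barrier is counted from the minimum at the reactant end of the path. The calculation gives a barrier of 37.0 kcal/mol in electronic energy above the minimum at the reactant end of the path at M06-2X/def2-TZVP//B3LYP-D3(BJ)/def2-SVP in the gas phase. Across the step it gives a reaction energy of 10.1 kcal/mol in electronic energy between the minima at the two ends of the path at M06-2X/def2-TZVP//B3LYP-D3(BJ)/def2-SVP in the gas phase.

That leaves the verdicts, guess by guess. On the height of the climb, the blind forecast of 32.0 kcal/mol for the barrier in electronic energy above the minimum at the reactant end of the path at M06-2X/def2-TZVP//B3LYP-D3(BJ)/def2-SVP in the gas phase came out 5.0 kcal/mol too low. On where the saddle point sits, the blind forecast that the transition state would be central holds: the transition state is central. On the bond to hydrogen, the blind forecast of 1.36 Å for H5-C5 at the transition state came out 0.12 Å too long, which counts as a hit. On the bond to oxygen, the forecast of 1.98 Å for C3-O8 came out 0.19 Å too short.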